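The isopropyl member is drawn as `CC(C)[N+:7]([B-:5](F)(F)[CH2:3][CH:8]=[CH2:4])=[CH2:2]>>CC(C)[N:7]([B:5](F)F)[CH2:2][CH2:4][CH:8]=[CH2:3]`, and the 1,3-dioxolan-2-yl member as `F[B-:5](F)([CH2:3][CH:8]=[CH2:4])[N+:7](C1OCCO1)=[CH2:2]>>F[B:5](F)[N:7](C1OCCO1)[CH2:2][CH2:4][CH:8]=[CH2:3]`.

Read from left to right, both reactions drawn here are of one class: each is a transfer of the allyl group from boron to the imine carbon within the adduct of an allylborane with an imine, over a ring of six, giving an aminoborane.

The single change between the two structures is the group on N7: the isopropyl member carries an isopropyl group there, a carbon bearing two methyl groups, and the 1,3-dioxolan-2-yl member a five-membered ring of three carbons and two oxygens, joined to N7 through the ring carbon that stands between both oxygens. The rest of each reactant is the same. B5 carries two fluorines, a formal negative charge and the allyl chain C3-C8-C4, with a terminal double bond between C8 and C4. N7 carries a formal positive charge, is bonded to B5 and is double-bonded to the methylene carbon C2. In both reactions C4-C2 forms and C3-B5 breaks. C4-C8 drops to a single bond, C8-C3 rises to a double bond, and N7-C2 drops to a single bond. The changed group stands on N7, which is an end of neither the forming bond nor the breaking one; N7 is directly bonded to C2 and to B5, one end of each. Each product has a neutral N7 bearing its group, a neutral three-coordinate B5 with its two fluorines, and the chain C2-C4-C8-C3, which ends in a terminal double bond.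

Which barrier is the lower is said only for gaps over 1.0 kcal/mol; the barriers are given in electronic energy, in the gas phase; both levels use one set of geometries, optimised at B3LYP-D3(BJ)/def2-SVP; the zero of both barriers is the reactant at its lowest located minimum.

The barriers at B3LYP-D3(BJ)/def2-SVP are 12.5 kcal/mol for the isopropyl member and 9.7 kcal/mol for the 1,3-dioxolan-2-yl member; the 1,3-dioxolan-2-yl member's is the lower by 2.8 kcal/mol.

The isopropyl member comes to a barrier of 16.8 kcal/mol at ωB97M-V/def2-TZVP, the 1,3-dioxolan-2-yl member to one of 13.9 kcal/mol, a gap of 2.9 kcal/mol with the 1,3-dioxolan-2-yl member as the lower.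

The barriers move by +4.3 kcal/mol for the isopropyl member and by +4.2 kcal/mol for the 1,3-dioxolan-2-yl member between B3LYP-D3(BJ)/def2-SVP and ωB97M-V/def2-TZVP: the gap (the 1,3-dioxolan-2-yl member's barrier less the isopropyl member's) goes from -2.8 kcal/mol to -2.9 kcal/mol and so moves by 0.1 kcal/mol.

For the 101 pairs counted in this class, which 97 reactions make up, by size, the median move is 4.1 kcal/mol for a barrier and 0.4 kcal/mol for a gap, and eight gaps of ten move by 0.7 kcal/mol or less; 71 of the pairs have a gap that is called at B3LYP-D3(BJ)/def2-SVP: at ωB97M-V/def2-TZVP the order is kept in 70 of these, turned round in none and too close to call in 1; this pair is one of those counted.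

Turning to a further pair of the class, take the gap at B3LYP-D3(BJ)/def2-SVP as the estimate of the gap at ωB97M-V/def2-TZVP, usually to within 0.7 kcal/mol; a barrier by itself moves by 4.1 kcal/mol in the median, at least twice as far as a gap (0.4 kcal/mol); how true either level is lies outside these numbers.

The gap of this pair moves by 0.1 kcal/mol, which lies within the 0.7 kcal/mol that covers eight cases of ten; and the order stands: the lower barrier is the 1,3-dioxolan-2-yl member's at B3LYP-D3(BJ)/def2-SVP and at ωB97M-V/def2-TZVP.

How often such an estimate holds was counted on some computed cases of the class; for further cases it may hold less often.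

Each member's transition state is a boat; the chair paths are not compared here.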